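`[N-:9]=[N+:6]=[O:5].C/[CH:3]=[CH:1]\CC#N>>C[C@H:3]1[O:5][N:6]=[N:9][C@H:1]1CC#N`

`[N-:9]=[N+:6]=[O:5].C/[CH:3]=[CH:1]\C1OCCO1>>C[C@H:3]1[O:5][N:6]=[N:9][C@H:1]1C1OCCO1`

One class holds both reactions shown: taken from left to right as drawn, either one is a 1,3-dipolar cycloaddition of nitrous oxide to an alkene.

Between the two reactions one group is changed: the cyanomethyl member carries a cyanomethyl group on C1, and the 1,3-dioxolan-2-yl member carries a 1,3-dioxolan-2-yl group there. On the left-hand side of each reaction stand two molecules: nitrous oxide, the open chain N9, N6, O5 with a negative formal charge on N9 and a positive one on N6, and an alkene whose double bond joins C3 to C1, with a methyl group on C3. On the right-hand side stands one molecule, a ring of five atoms in the sequence C3, O5, N6, N9, C1, with no formal charges. In both reactions two bonds form, O5-C3 and N9-C1. C3-C1 drops to a single bond, and O5-N6 drops to a single bond. The changed group sits directly on C1, an atom whose bonds change: on the left-hand side on a carbon of the double bond, on the right-hand side on a ring carbon bonded to N9. In the cyanomethyl member a methylene carbon stands between C1 and the cyano group; in the 1,3-dioxolan-2-yl member C1 is bonded to the carbon that lies between the two oxygens of the dioxolane ring.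

For both members the reaction energy is taken between the separate, relaxed molecules of the two sides, right-hand side less left-hand side; reactants and products keep the structures optimised at B3LYP-D3(BJ)/def2-SVP, where their harmonic frequencies are computed as well; a difference of 1.0 kcal/mol or less is too close to call; above that, the lower reaction energy is the more negative or less positive one; what is compared throughout is the reaction energy at B3LYP-D3(BJ)/def2-SVP in the gas phase; in the zero-point-corrected energy each molecule's electronic energy is raised by the zero-point energy of its harmonic vibrations. In electronic energy, -8.6 kcal/mol is computed as the reaction energy of the cyanomethyl member, -11.5 kcal/mol as that of the 1,3-dioxolan-2-yl member: a difference of 2.9 kcal/mol, and the 1,3-dioxolan-2-yl member lies lower. Taken in the zero-point-corrected energy, the reaction energy is -5.2 kcal/mol in the cyanomethyl member's case and -7.9 kcal/mol in the 1,3-dioxolan-2-yl member's: the 1,3-dioxolan-2-yl member is lower in reaction energy by 2.7 kcal/mol. On paper, the 1,3-dioxolan-2-yl member's reaction forwards and the cyanomethyl member's backwards add up to an exchange, whose energy is the 1,3-dioxolan-2-yl member's reaction energy less the cyanomethyl member's. The cyanomethyl member's reaction energy shifts by +3.4 kcal/mol between electronic energy and the zero-point-corrected energy; the 1,3-dioxolan-2-yl member's shifts by +3.6 kcal/mol; the difference between the two changes by 0.2 kcal/mol, from -2.9 kcal/mol to -2.7 kcal/mol. For 242 counted pairs from 211 reactions of the class, the median shift of a reaction energy is 3.2 kcal/mol in size, the median change of a difference 0.2 kcal/mol; eight in ten differences change by 0.3 kcal/mol or less; a lower member is named in electronic energy in 177 pairs; in the zero-point-corrected energy that member stays lower in 172, gives way in none, and the call is too close in 5; this pair is one of the pairs counted for the class. If a further pair from the class is to be judged, carry the difference in electronic energy over unchanged; eight times out of ten the difference in the zero-point-corrected energy lies within 0.3 kcal/mol of that; in 172 of the 177 ranked pairs the lower member stays the same; single reaction energies are shifted at least twice as much, 3.2 kcal/mol against 0.2 kcal/mol in the median; whether the harmonic treatment is right in itself, these counts do not say. The rule, applied to this pair, misses by 0.2 kcal/mol, within the 0.3 kcal/mol allowed; the ranking is the same both times: the 1,3-dioxolan-2-yl member lies lower in electronic energy and in the zero-point-corrected energy.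

How often such an estimate holds was counted on some computed cases of the class; for further cases it may hold less often.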